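At the reactant end of the path stands one molecule, `CC[N:2]([OH:5])[CH2:6][C:4](C)=O`. Read it from the nitrogen. N2 carries an ethyl group, the hydroxyl oxygen O5, and the methylene carbon C6. C6 in turn is bonded to C4, the carbonyl carbon of an acetyl group. The chain O5, N2, C6, C4 is thus already in place, and its two end atoms, O5 and C4, are those that have to meet.

The products are `C[C:4](=O)[OH:5]` and `[CH2:6]=[N:2]CC`. To get there the hydroxyl group has to leave nitrogen and end up on the acyl carbon. In terms of bonds, C4-O5 forms, N2-O5 breaks and C6-C4 breaks. What remains of the amine part keeps C6 on N2, and C6-N2 rises to a double bond. The reacting atoms form a ring of four atoms at the transition state, which is simply the chain named above closed by the new bond.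

That leaves several things open for a chemist who wants to know what this fragmentation costs. How high is the climb? Where on the path does the top lie? And do the three bond changes happen in a single sweep, or does the molecule pause on the way?

Two conventions are needed for what comes next. On the energies, the level is B3LYP-D3(BJ)/def2-SVP in the gas phase and the energies are given in electronic energy, unless something else is named; a barrier is counted from the minimum at the reactant end of the path. On the bonds, by bond order is meant the Wiberg bond order in the IAO basis.

Now walk along the path. The thing to look at near the start of the stretch is the distance between the hydroxyl oxygen and the acyl carbon, next to the two bonds that are due to go. In the calculation, at 2% of the stretch of the path in which the bonds change the electronic energy at B3LYP-D3(BJ)/def2-SVP in the gas phase is 16.8 kcal/mol above the minimum at the reactant end of the path, with C4-O5 at 2.10 Å (bond order 0.11), C6-C4 at 1.55 Å (0.93), N2-O5 at 1.51 Å (0.93).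

The next place to stop is the top of the climb. On its position, the transition state lies at 50% of the stretch of the path in which the bonds change. The same three bonds are again the ones to read, each against its own starting value. There, at 50% of the stretch of the path in which the bonds change the electronic energy at B3LYP-D3(BJ)/def2-SVP in the gas phase is 48.7 kcal/mol above the minimum at the reactant end of the path, with C4-O5 at 1.74 Å (bond order 0.52), C6-C4 at 1.73 Å (0.65), N2-O5 at 1.95 Å (0.42).

How do the three changes stand against one another at this point? Two comparisons can be made, both with the carbon-carbon bond as the reference. At the transition state, C4-O5 is further along than C6-C4. Likewise, N2-O5 is further along than C6-C4 at the transition state.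

What about a pause on the way? As for the course of the whole event, along the path the bonds change in one stage.

What remains is the price of the step, which is the number that a synthetic chemist asks about in the end. The path's own answer is a barrier of 48.7 kcal/mol in electronic energy above the minimum at the reactant end of the path at B3LYP-D3(BJ)/def2-SVP in the gas phase. A second energy evaluation on the same geometries yields a barrier of 54.6 kcal/mol in electronic energy above the minimum at the reactant end of the path at ωB97M-V/def2-TZVP//B3LYP-D3(BJ)/def2-SVP in the gas phase.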